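The bonds to be made and broken, named by their atom labels, are read off the reaction `C[BH-:3](C)[O+:7]=[C:4](C)c1ccoc1>>C[B:3](C)[O:7][C@H:4](C)c1ccoc1`. The step drawn here, read from left to right, is a hydride shift from boron to carbon in the Lewis adduct of a borane and a carbonyl compound. The H3-C4 bond forms, the B3-H3 bond breaks, and C4-O7 drops to a single bond. In the reactant, B3 carries four substituents, namely two methyl groups, H3 and O7, and bears a formal negative charge. O7 bears a formal positive charge and is joined to C4 by a double bond. The other two partners of C4 are a methyl group and a furan ring, five-membered with one oxygen atom and attached through a ring carbon that is not adjacent to that oxygen. In the product, both formal charges are gone. B3 is neutral and holds three substituents: the two methyl groups and O7. O7 has single bonds to B3 and C4. C4 carries four different substituents, namely O7, the former H3, the methyl group and the furan ring, and is a stereocentre drawn with one defined configuration. All barriers rest on electronic energies from B3LYP-D3(BJ)/def2-SVP; the geometries are those optimised in the gas phase, and a solvent model enters by single-point energies on them; as its zero a barrier has the reactant at its lowest located minimum. In a conductor-like polarizable continuum model of acetonitrile this step's barrier is 15.0 kcal/mol; in the SMD (solvation model based on density) continuum model of acetonitrile it is 15.7 kcal/mol: the change of model shifts the barrier by +0.7 kcal/mol. Looking at all 257 counted steps of this class, this change of model moves the barrier by +0.6 kcal/mol in the median; +0.3 kcal/mol to +0.8 kcal/mol covers eight of ten steps; this step belongs to those counted and lies within that span. When a further step of the class is taken up, the barrier in the SMD model of acetonitrile is estimated as the one in the conductor-like model of acetonitrile plus 0.6 kcal/mol; the margin on that is 0.3 kcal/mol, the farthest that the span runs from its median; that margin is on the change of model alone. This step's barrier by the rule is 15.0 kcal/mol plus 0.6 kcal/mol, which is 15.6 kcal/mol; the calculation in the SMD model of acetonitrile gives 15.7 kcal/mol; the gap, 0.1 kcal/mol, lies inside the margin; had nothing been added, 0.7 kcal/mol would lie between the two.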